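On seeing `N#CC[N:4]=[N+:9]=[N-:5].c1cc([C:3]#[CH:8])ccn1>>N#CC[n:4]1[n:9][n:5][c:3](-c2ccncc2)[cH:8]1` the forecaster thought that the azide group of the one molecule and the carbon-carbon triple bond of the other would unite into a triazole ring. The step drawn here, read from left to right, is a 1,3-dipolar cycloaddition of an azide to an alkyne. Partner A is `N#CC[N:4]=[N+:9]=[N-:5]`, which bears N4, N5 and N9, and partner B is `[CH:8]#[C:3]c1ccncc1`, which bears C3 and C8. In partner A the chain runs from the cyano group through a methylene carbon to N4, then to N9 in the middle of the azide and on to the terminal N5. In partner B the triple bond joins C8, which carries the hydrogen, to C3, which carries the pyridine ring. That pyridine ring has six members, one of them nitrogen. Two bonds form, N4-C8 and N5-C3. In the drawn product the three nitrogens and the two alkyne carbons make up a five-membered ring, the cyanomethyl group stays on a ring nitrogen and the pyridine ring stays on a ring carbon.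

The forecaster reasoned that the cyanomethyl group on N4 would withdraw electrons and lower the orbitals of the azide somewhat. It expected the pyridine ring on C3 to conjugate with the triple bond and to lower the alkyne orbitals slightly. The forecaster concluded that neither partner would be strongly activated, and it expected the cost of uniting two molecules to add to the free-energy barrier. From these thoughts it inferred a value for that barrier. The forecaster argued that the terminal carbon C8 would be the more open site and would bear the larger orbital coefficient for attack by N4. It expected N4-C8 to be the shorter of the two forming bonds at the transition state, with N5-C3 the longer. The forecaster judged that both distances would still stand clear of the final ring bond lengths. It pictured the partners as already oriented and bending in, and it concluded that the transition state would be central.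

Now to the calculated path, beginning with the barrier. Here the level is ωB97M-V/def2-TZVP//B3LYP-D3(BJ)/def2-SVP in the gas phase, energies are told in free energy (low modes after Grimme, 1 atm) and a barrier is measured from the separated molecules, save where something else is named. The saddle point carries a single imaginary frequency of 409i cm-1. A first figure is a barrier of 14.1 kcal/mol at B3LYP-D3(BJ)/def2-SVP in the gas phase, in electronic energy, above the separated molecules. Beside it stands a barrier of 32.7 kcal/mol at ωB97M-V/def2-TZVP//B3LYP-D3(BJ)/def2-SVP in the gas phase, in free energy (low modes after Grimme, 1 atm), above the separated molecules. The blind forecast of 29.0 kcal/mol for the barrier in free energy (low modes after Grimme, 1 atm) above the separated molecules at ωB97M-V/def2-TZVP//B3LYP-D3(BJ)/def2-SVP in the gas phase lies 3.7 kcal/mol under the calculated value. The path then runs on to the triazole, with a reaction energy of -56.1 kcal/mol at ωB97M-V/def2-TZVP//B3LYP-D3(BJ)/def2-SVP in the gas phase, in free energy (low modes after Grimme, 1 atm), between the separate, relaxed molecules of the two sides.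

How is the cost shared between the partners at the saddle point? As for distortion, the electronic distortion energy of partner A at B3LYP-D3(BJ)/def2-SVP in the gas phase, 17.3 kcal/mol, is larger than that of partner B, 8.5 kcal/mol. Next comes an electronic interaction energy of -11.8 kcal/mol between the two distorted partners at the transition state at B3LYP-D3(BJ)/def2-SVP in the gas phase. The frontier orbitals of the separate molecules give a further view of the pair. Partner A enters with the HOMO of partner A at -7.9 eV at B3LYP-D3(BJ)/def2-SVP and the LUMO of partner A at -1.6 eV at B3LYP-D3(BJ)/def2-SVP. Partner B enters with the HOMO of partner B at -7.2 eV at B3LYP-D3(BJ)/def2-SVP and the LUMO of partner B at -1.7 eV at B3LYP-D3(BJ)/def2-SVP. Across the pair, the gap from the HOMO of partner B to the LUMO of partner A at B3LYP-D3(BJ)/def2-SVP, 5.6 eV, is smaller than the gap from the HOMO of partner A to the LUMO of partner B at B3LYP-D3(BJ)/def2-SVP, 6.2 eV.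

Geometry comes next, with the two forming bonds taken in turn. The optimised structure has N4-C8 measuring 2.15 Å at the transition state, and the forecast of 2.12 Å for N4-C8 is 0.03 Å shorter than the calculated value and counts as a hit. For the bond to the pyridine-bearing carbon the same structure has N5-C3 measuring 2.26 Å. The forecast of 2.32 Å for N5-C3 is 0.06 Å longer than the calculated value and counts as a hit. For scale, the ring bonds finish with N4-C8 measuring 1.36 Å at the product end of the path and N5-C3 measuring 1.37 Å.

The bond orders are of Wiberg's kind, in the IAO basis and the charges are IAO charges, at B3LYP-D3(BJ)/def2-SVP. The two nitrogen ends of the azide start the path with a charge of -0.30 e on N4 at the reactant end of the path and a charge of -0.14 e on N5. The saddle point has a charge of -0.20 e on N4 at the transition state and a charge of -0.12 e on N5. How far have the bonds come there? The forming bonds show a bond order of 0.29 for N4-C8 and a bond order of 0.26 for N5-C3. Within the two partners the calculation has a bond order of 2.17 for N9-N5 and a bond order of 2.50 for C8-C3. In terms of progress, N4-C8 stands at 23% of its change in bond order, and N5-C3 stands at 20% of its change in bond order. Set side by side, at the transition state, N4-C8 and N5-C3 are about equally far along. On the course of the reaction, along the path the bonds change in one stage. On average the two forming bonds stand at 22% of their change in bond order at the transition state. For the look of the transition state, the blind forecast that the transition state would be central does not hold: this is an early transition state.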